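On sight of the reaction `Cl/[CH:6]=[CH:3]/[CH:2]=[CH2:1].Fc1ccc(C[CH:5]=[O:8])cc1>>Fc1ccc(C[C@@H:5]2[C@@H:6](Cl)[CH:3]=[CH:2][CH2:1][O:8]2)cc1`, the forecaster reasoned that the chlorine on C6 would make the diene a poorer donor. The step drawn here, read from left to right, is a hetero-Diels-Alder reaction of a diene with a heterodienophile. Partner A is `[CH2:1]=[CH:2]/[CH:3]=[CH:6]/Cl`, which bears C1, C2, C3 and C6, and partner B is `[O:8]=[CH:5]Cc1ccc(F)cc1`, which bears C5 and O8.

The drawn structures fix the bookkeeping. Two bonds form, C6-C5 and C1-O8, and the product holds a ring of six atoms, in which O8 is joined to both C1 and C5. In the same step C5-O8 drops to a single bond, C6-C3 and C2-C1 each drop to a single bond, and C3-C2 rises to a double bond. The chlorine stays on C6, and the methylene carbon bearing the fluorophenyl ring stays on C5.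

The forecaster argued that the polarity of the carbonyl group would be poorly matched to a diene of this kind. The forecaster judged the aldehyde to be unactivated. With such a pair, the barrier should be higher than that of an all-carbon cycloaddition. For the lengths, the forecaster reasoned from the polarisation of the carbonyl group. O8 should be the nucleophilic end of that group, and C5 should be its electrophilic end. Formation of C6-C5 was expected to lead, being the carbon-carbon bond. C1-O8 should lag and should be the longer of the two at the transition state. Both forming bonds were expected to be rather stretched. From the barrier and these stretched bonds, the forecaster concluded that the transition state would be central.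

The calculation now takes over, beginning with the energies. Unless the sentence names something else, read every energy as electronic energy at ωB97M-V/def2-TZVP on geometries from B3LYP-D3(BJ)/def2-SVP in the gas phase and every barrier as measured from the separated molecules. For the step as a whole, the calculation arrives at a reaction energy that comes to -30.2 kcal/mol between the separate, relaxed molecules of the two sides, in electronic energy at ωB97M-V/def2-TZVP//B3LYP-D3(BJ)/def2-SVP in the gas phase. The saddle point between the two ends carries a single imaginary frequency of 546i cm-1, and the path has a single stage.

How high is the climb to that saddle point? A first figure for it is a 16.9 kcal/mol barrier above the separated molecules, in electronic energy at B3LYP-D3(BJ)/def2-SVP in the gas phase. The second figure is a 24.0 kcal/mol barrier above the separated molecules, in electronic energy at ωB97M-V/def2-TZVP//B3LYP-D3(BJ)/def2-SVP in the gas phase, and the blind forecast of 31.0 kcal/mol for the barrier in electronic energy above the separated molecules at ωB97M-V/def2-TZVP//B3LYP-D3(BJ)/def2-SVP in the gas phase lies 7.0 kcal/mol over the calculated value.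

What does each molecule pay on the way up? The electronic distortion energy of partner B at B3LYP-D3(BJ)/def2-SVP in the gas phase, 13.3 kcal/mol, is smaller than that of partner A, 27.2 kcal/mol. Between the two molecules in their bent forms stands an electronic interaction energy of -23.5 kcal/mol between the two distorted partners at the transition state at B3LYP-D3(BJ)/def2-SVP in the gas phase.

The frontier orbitals come next. Partner A has the HOMO of partner A at -6.5 eV at B3LYP-D3(BJ)/def2-SVP and the LUMO of partner A at -1.2 eV at B3LYP-D3(BJ)/def2-SVP. Partner B has the HOMO of partner B at -6.7 eV at B3LYP-D3(BJ)/def2-SVP and the LUMO of partner B at -0.9 eV at B3LYP-D3(BJ)/def2-SVP. Across the pair, the gap from the HOMO of partner A to the LUMO of partner B at B3LYP-D3(BJ)/def2-SVP, 5.6 eV, and the gap from the HOMO of partner B to the LUMO of partner A at B3LYP-D3(BJ)/def2-SVP, 5.5 eV, are about the same.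

The geometry of the forming ring is the next question, starting from the carbon-carbon bond. In the product this bond appears as C6-C5 at 1.53 Å at the product end of the path. The optimised saddle point has C6-C5 at 2.09 Å at the transition state. The forecast of 2.18 Å for C6-C5 is 0.09 Å longer than the calculated value and counts as a hit.

The carbon-oxygen bond comes next, and the product has C1-O8 at 1.41 Å at the product end of the path. The saddle point has C1-O8 at 1.99 Å at the transition state. For this bond, the forecast of 2.40 Å for C1-O8 is 0.41 Å longer than the calculated value. The guess that C1-O8 would be longer than C6-C5 at the transition state does not hold.

Bond orders then describe the electronic side of the same structure. The bond orders are of Wiberg's kind, in the IAO basis and the charges are IAO charges, at B3LYP-D3(BJ)/def2-SVP. The two new bonds show a C6-C5 bond order of 0.44 at the transition state and a C1-O8 bond order of 0.38. Within the old framework stand a C3-C2 bond order of 1.43, a C6-C3 bond order of 1.39 and a C2-C1 bond order of 1.44. The carbonyl group shows a C5-O8 bond order of 1.44.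

How far have the new bonds come? C6-C5 has covered 45% of the way to its product bond order, and C1-O8 has covered 39% of the way to its product bond order. On average the two forming bonds stand at 42% of their change in bond order, and the structure has a synchronicity of 0.93 at the transition state. The motion across the saddle point divides as well: C6-C5 makes up 55% of the stretching of the two forming bonds in the imaginary mode, and C1-O8 makes up 45% of the stretching of the two forming bonds in the imaginary mode.

On the place of the saddle point along the path, the blind forecast that the transition state would be central holds: the transition state is central.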